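Which bonds have to be made and which have to be broken in this reaction: `C[C:7](C)=[S+:9][O-:1].c1coc([C:2]#[CH:6])n1>>C[C:7]1(C)[S:9][O:1][C:2](c2ncco2)=[CH:6]1`? The step drawn here, read from left to right, is a 1,3-dipolar cycloaddition of a sulfine (a thiocarbonyl oxide) to an alkyne. You have to make two bonds, C7-C6 and O1-C2. As drawn, no bond breaks outright: C7-S9 drops to a single bond, and C6-C2 goes from a triple to a double bond.

What are the two partners? In `C[C:7](C)=[S+:9][O-:1]`, the carbon C7 bears two methyl groups and a double bond to S9. S9 carries a formal plus charge and holds O1, which carries a formal minus charge. The chain of C7, S9 and O1 is the three-atom unit of the reaction. The other partner, `[CH:6]#[C:2]c1ncco1`, is a terminal alkyne: C6 bears a hydrogen, and C2 bears an oxazole ring, joined through the ring carbon that stands between the ring oxygen and the ring nitrogen.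

Which end of the alkyne goes to which end of the three-atom unit? As drawn, C7 bonds to C6, the end with the hydrogen, and O1 bonds to C2, the end with the oxazole ring. At the saddle point the reacting atoms C7, S9, O1, C2 and C6 form a ring of five atoms.

What does the product have that the partners lack? You now find a five-membered ring of one sulfur, one oxygen and three carbons. C7 is a saturated carbon bearing its two methyl groups, S9 and C6, while C2 bears O1 and the oxazole ring. The formal charges are gone.

Electronic energies in the gas phase, barriers from the separated molecules; both levels on geometries from B3LYP-D3(BJ)/def2-SVP. Between B3LYP/def2-SVP and B3LYP-D3(BJ)/def2-SVP this step's barrier moves by -7.4 kcal/mol: from 19.7 kcal/mol to 12.3 kcal/mol. Over 511 steps of the class, computed alike, that change has a median of -8.9 kcal/mol; its middle eight tenths run from -10.6 kcal/mol to -6.8 kcal/mol: this step lies inside that span. In eight of ten or more of these steps the class's median, added to the barrier at B3LYP/def2-SVP, gave the barrier at B3LYP-D3(BJ)/def2-SVP to within 2.1 kcal/mol: on a next step of the class computed alike allow for that much. For this step too the sum came within the allowance: 10.8 kcal/mol, 1.5 kcal/mol from its barrier at B3LYP-D3(BJ)/def2-SVP. B3LYP-D3(BJ)/def2-SVP puts this step's barrier too low: on the same geometries ωB97M-V/def2-TZVP gives 23.3 kcal/mol.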